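Which bonds have to be made and broken in `C[C:1](=[O:6])[N-:5][N+:8]#[C:3]C(F)(F)F>>C[c:1]1[o:6][c:3](C(F)(F)F)[n:8][n:5]1`?

The step drawn here, read from left to right, is a ring closure of an N-acyl nitrile imine to a 1,3,4-oxadiazole.

One bond has to be made, C3-O6, and no bond has to break outright. Let us take the reactant, `C[C:1](=[O:6])[N-:5][N+:8]#[C:3]C(F)(F)F`, atom by atom. It is an open chain, neutral overall. C1 carries a methyl group and a double bond to O6, and its remaining bond goes to N5. N5 bears a formal negative charge and is joined to N8, which bears a formal positive charge. N8 is triple-bonded to C3, and C3 carries the trifluoromethyl group. The product, `C[c:1]1[n:5][n:8][c:3](C(F)(F)F)[o:6]1`, is a five-membered ring with no formal charges, closed by the new bond C3-O6. Written with localised bonds, the ring has these changes: C1-O6 drops to a single bond, N5-C1 rises to a double bond, and C3-N8, triple in the reactant, is a double bond. O6 is now bonded to two carbons, C1 and C3.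

Barriers are heights above the reactant at its lowest located minimum; one level serves throughout, B3LYP-D3(BJ)/def2-SVP, and the energies are electronic; a solvent model enters by single points alone, on the geometries optimised in the gas phase. This step has a barrier of 8.5 kcal/mol in the gas phase and one of 8.7 kcal/mol in a conductor-like polarizable continuum model of toluene: the change of medium shifts the barrier by +0.2 kcal/mol. Across the 134 steps counted in this class, the same change of medium shifts the barrier by +0.8 kcal/mol in the median, and by +0.3 kcal/mol to +1.0 kcal/mol in eight of ten; this step, itself counted, lies below that span. When a further step of the class is taken up, add 0.8 kcal/mol to its barrier in the gas phase to estimate the one in the conductor-like model of toluene; the margin on that is 0.5 kcal/mol, the farthest that the span runs from its median; the margin is on the shift alone, not on how true the continuum model is; more than half of the median shift is margin here (0.5 kcal/mol of 0.8 kcal/mol): the direction carries to a further step, the size much less so. With this step's own numbers the rule reads 8.5 kcal/mol plus 0.8 kcal/mol, or 9.3 kcal/mol; computed in the conductor-like model of toluene, the barrier is 8.7 kcal/mol, a distance of 0.6 kcal/mol, outside the margin; without the 0.8 kcal/mol of the rule the gap is 0.2 kcal/mol, the smaller of the two: here the 0.8 kcal/mol takes the estimate further off.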